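Look at the labelled reaction on the board first: `N1(C(=O)/C(c2ccccc21)=N/c1cc(ccc1)C(F)(F)F)C[C:1]#[CH:8].Fc1ccc(C[N:2]=[N+:4]=[N-:5])cc1>>[n:2]1([n:4][n:5][c:1]([cH:8]1)CN1c2ccccc2/C(C1=O)=N\c1cc(ccc1)C(F)(F)F)Cc1ccc(cc1)F`. What sits on the reacting atoms? You can see that C8 carries one hydrogen, and C1 carries a methylene group joining it to the ring nitrogen beside the carbonyl group. On the azide, N2 bears the methylene group of the fluorobenzyl unit, N4 is the central nitrogen, and N5 is the terminal nitrogen with no substituent. In kind, the step is a cycloaddition of an azide to a terminal alkyne that gives the 1,4-triazole. Which bonds have to form? Two bonds form, C8-N2 and C1-N5. The product has a new five-membered ring.

What would you predict from these structures? The forecaster reasoned that the methylene group would insulate the alkyne from the imino-lactam, so its acceptor groups would exert only a mild inductive pull. It reasoned that the benzyl group would behave like a simple alkyl group and that the fluorine would be too remote to matter. It expected a cost close to that of a simple alkyl azide adding to a simple alkyne, with bending of both partners as the main expense. It thought that stacked contact between the partners would be partly lost at the transition state, which should raise the barrier somewhat.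

The forecaster reasoned that N2 would carry substantial electron density and would approach the terminal carbon C8 with little penalty. It concluded that C8-N2 should be the shorter forming bond and that C1-N5 should be the longer one. The neural network potential OrbMol v2 provided both energies and geometries. The potential was trained to match ωB97M-V/def2-TZVPD. A small network trained on related steps at the potential's target DFT level corrected geometries and energies alike.

So how long are the forming bonds at the transition state? C8-N2 in the transition structure, 2.13 Å, and C1-N5, 2.15 Å, are about the same. The blind forecast of 2.08 Å for C8-N2 in the transition state proved 0.05 Å too short. As for the other forming bond, the guess of 2.22 Å for C1-N5 turned out 0.07 Å too long. Set those beside the product, which has a C8-N2 separation of 1.35 Å at the path's product end and a C1-N5 distance of 1.36 Å at the path's end.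

Now look at the bonding itself. GFN2-xTB supplied charges and Wiberg bond orders. The saddle point has C8-N2 with a bond order of 0.26 in the transition state and C1-N5 with a bond order of 0.26. Within the azide you find N2-N4 with a bond order of 1.47 and N4-N5 with a bond order of 2.09. The alkyne carbons show C8-C1 with a bond order of 2.59.

How high is the climb? Gas-phase electronic energy is meant, counted from the two partners' complex. For this step the computation finds an activation barrier of 24.3 kcal/mol. The blind guess of 22.0 kcal/mol for the barrier came out 2.3 kcal/mol too low. And where does the step finish? On the far side stands a reaction energy of -72.7 kcal/mol between the two end minima. Only one starting arrangement and conformer of the partners was followed.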